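`C/[C:6](O)=[C:2](/N)N/[CH:1]=[CH:9]/O`

The ring of four reacting atoms at the saddle point, C1, C2, C6 and C9, belongs to this reaction: `C/[C:6](O)=[C:2](/N)N/[CH:1]=[CH:9]/O>>C[C:6]1(O)[C:2]2(N)N[CH:1]2[CH:9]1O`. The class of this step gathers steps that start from one molecule, drawn from a public data set and recomputed at one level, in each of which, as here, two carbon-carbon bonds form and two carbon-carbon double bonds become single bonds. Of a structure only the changing bonds, and which of them have an atom in common, decide on membership; 9 non-hydrogen atoms is the largest member's size.

What is the reactant? It is an open chain with two carbon-carbon double bonds, one between C2 and C6 and one between C9 and C1. A nitrogen bearing one hydrogen links C2 to C1.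

What stands on the four carbons? C6 bears a methyl group and a hydroxyl group. C2 bears an amino group and the linking nitrogen. C1 bears that nitrogen and a hydrogen, and C9 bears a hydrogen and a hydroxyl group.

Which bonds change? C2-C1 forms, and C6-C9 forms, each between ends of the two double bonds. C2-C6 drops to a single bond, and C9-C1 drops to a single bond.

What is new in the product? A carbon ring joins C1, C2, C6 and C9. C1, C2 and the linking nitrogen make up a three-membered ring, which shares the new C2-C1 bond with the carbon ring. Each of C1, C2, C6 and C9 now bears four single bonds.

The two barriers are taken from the minimum at the reactant end of the path; one level serves throughout, B3LYP-D3(BJ)/def2-SVP in the gas phase, for geometries and harmonic frequencies too; in this class one molecule passes through the saddle point. The energy that vibrations keep at absolute zero, the zero-point energy, differs between starting point and saddle point: that difference is added to the electronic barrier. For this step the calculation gives 52.7 kcal/mol in electronic energy and 52.0 kcal/mol with zero-point energy: its correction is -0.7 kcal/mol. Among 45 steps of this class the correction runs from -2.5 kcal/mol to -0.2 kcal/mol in four cases of five, with -1.7 kcal/mol as its median; the step told here lies inside that range. An estimate for a further step of the class: its electronic barrier with 1.7 kcal/mol taken off, give or take 1.5 kcal/mol; at least four counted steps in five bear that out. 52.7 kcal/mol less 1.7 kcal/mol leaves 51.0 kcal/mol; computed: 52.0 kcal/mol; the gap, 1.0 kcal/mol, lies inside the margin.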